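For the step `C1c2c(cccc2)CN1C(c1cc(-c2ccccc2)c(OC[CH:8]=[CH2:6])[c:2]c1O)=O>>c1(ccccc1)-c1cc(c(O)[c:2]2[CH2:6][CH:8]COc21)C(=O)N1Cc2c(cccc2)C1`, how far apart are C2 and C6 at the saddle, and how large is the barrier?

Read left to right, the step is a six-membered ring closure by an aryl radical on an allyl group.

In the reactant, C2 is the radical carbon of a benzene ring. Its two ring neighbours carry the hydroxyl group and the allyloxy oxygen. The phenyl group stands on the carbon next to the oxygen-bearing one, and the amide carbonyl on the carbon next to the hydroxyl-bearing one. In the allyl group, C6 is the terminal methylene carbon and C8 is its double-bonded neighbour. As drawn, C6-C2 forms and C6-C8 drops to a single bond. C8 carries the radical in the product. The product also has a new six-membered ring that holds the ether oxygen.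

How long is the forming bond at the transition state, and what has become of the double bond there? The optimised structures give C6-C8 at 1.32 Å at the reactant end of the path. Computed geometry places the atoms at a C6-C2 distance of 2.32 Å in the transition state and a C6-C8 distance of 1.34 Å in the transition structure. The new ring carries a C6-C2 length of 1.51 Å at the product end of the path and a C6-C8 distance of 1.48 Å at the path's product end.

How high is the climb to that transition state? For the energies, numbers mean gas-phase free energy (1 atm, 298 K, Grimme's treatment of low modes), counted from the path's first minimum. OrbMol v2 (a neural network potential) produced the energies and coordinates. The ring closure comes out with a barrier of 7.2 kcal/mol. And where does the step finish? This step has a -40.1 kcal/mol reaction energy between the two end minima. A single starting conformer lies behind the barrier. The potential was trained to match ωB97M-V with def2-TZVPD.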